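The forecaster could see the drawn structures and which bonds change, and it could see no number from the calculation. The step as drawn is `C(C=C)SC1=N[C@H]2O[C@@H:4](CO)[C@H:2]([O:3][C:1](=[O:7])C)[C@H](O)[C@H]2O1>>[CH:2]1[C@@H]([C@@H]2[C@H](O[C:4]=1CO)N=C(O2)SCC=C)O.[OH:7][C:1](=[O:3])C`. The drawing shows a loss of acetic acid from an acetate. Reading the labels, C2 carries the acetate through O3, and O7 is the acetate's carbonyl oxygen. C4 sits next to C2 in the ring, and it carries H4, the hydroxymethyl group and the ring oxygen. In the products O7-H4 has formed, C2-O3 and C4-H4 have broken, C1-O7 has dropped to a single bond, C1-O3 has risen to a double bond, and C2 and C4 are joined by a double bond.

The forecaster pictured O7 plucking H4 from C4 in a cyclic array. It expected C2 to carry partial cationic character and the acetate partial anionic character. The forecaster thought a secondary carbon at C2 should help somewhat. It argued that the oxygen substituents around C2 should disfavour that charge and raise the barrier slightly. The ring oxygen on C4 should conjugate with the new double bond and give some compensation. The forecaster thought that flattening the stiffened ring should cost some energy. The forecaster reasoned that in the gas phase nothing would stabilise the charge separation. From these points the forecaster inferred a figure for the barrier in free energy. For the geometry, the forecaster expected C2-O3 to be strongly elongated at the transition state, with ion-pair-like character. It expected C4-H4 to be only moderately stretched, since the ring oxygen should offer little acidification.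

The origin of energies and geometries is OrbMol v2 (a neural network potential). The potential was trained to match ωB97M-V in def2-TZVPD. Each electronic energy includes a correction from a small network trained on like steps at the potential's target DFT level. The scale is gas-phase free energy (1 atm, 298 K, Grimme's treatment of low modes), from the minimum on the reactant side.

Take the bond that joins C2 to the acetate. The computation returns C2-O3 of length 1.44 Å at the start of the path and C2-O3 at 2.05 Å at the transition state. The forecast of 2.12 Å for C2-O3 came out 0.07 Å too long. For H4 on C4, the optimised structures have C4-H4 measuring 1.09 Å at the path's start and C4-H4 at 1.29 Å at the saddle point. The forecast of 1.30 Å for C4-H4 proved 0.01 Å too long. On the oxygen side of H4 stand O7-H4 at 1.35 Å in the transition state and O7-H4 at 0.98 Å at the product end.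

GFN2-xTB gave the bond orders, of Wiberg's kind. The three bonds drawn as forming or breaking show a bond order of 0.34 for O7-H4 at the saddle, a bond order of 0.29 for C2-O3 and a bond order of 0.45 for C4-H4. The acetate's two carbon-oxygen bonds show a bond order of 1.46 for C1-O7 and a bond order of 1.43 for O3-C1. The ring bond between the two carbons shows a bond order of 1.36 for C4-C2.

Now the energy. The step has a -0.7 kcal/mol reaction energy from start to end of the path, with the products still together as one complex. For the climb, the calculation gives a barrier that comes to 46.6 kcal/mol. The blind forecast of 46.0 kcal/mol for the barrier ended up 0.6 kcal/mol too low. The barrier comes from a single starting conformer. The drawing leaves out a hydrogen bond from a hydroxyl hydrogen to O3, present at all three points. The correction enters the electronic energy only, and the thermal terms are the potential's own.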